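Problem. Neopentylamine `CC(C)(C)CN` and propanal `CCC=O` are taken to the formamide `CC(C)(C)CNC=O` and ethane `CC` in one step: `CC(C)(C)C[NH2:7].C[CH2:8][CH:2]=O>>CC(C)(C)C[NH:7][CH:2]=O.C[CH3:8]`. How high is the barrier, and where does the transition state stand between the two sides? The energies are electronic energies at B3LYP-D3/TZVP in the gas phase, each side as the set optimised it, each molecule on its own: the energies and the saddle point come from the RGD1 data set, which assigned the saddle point to this reaction with a trained classifier and reports no path followed from it at a DFT level. Ours are the bond orders (Wiberg, IAO basis) and the IAO charges, at B3LYP-D3(BJ)/def2-SVP on the set's geometries.

Solution. Read the drawn structures side by side. In the reactants N7 carries H7, and the aldehyde carbon C2 carries the ethyl carbon C8. In the products N7 is bonded to C2, and the former H7 sits on C8. Two bonds form, N7-C2 and H7-C8. Two bonds break, N7-H7 and C8-C2. The reacting atoms N7, C2, C8 and H7 form a ring of four atoms at the saddle point.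

How far has each heavy-atom bond changed there? The bond orders say that N7-C2 has made 63% of its change in bond order at the transition state, and C8-C2 has made 63% of its change in bond order. What about the hydrogen held between N7 and C8? The optimised saddle point has an N7-H7 distance of 1.20 Å and an H7-C8 distance of 1.54 Å. Where do the four bonds stand overall? In the calculation, on average the four forming and breaking bonds stand at 49% of their change in bond order, and this is a central transition state.

How high is the climb? The computed result is a barrier of 63.1 kcal/mol above the separate reactants. What does the exchange return? The two sides differ by a reaction energy of -18.0 kcal/mol. For the back reaction there is a reverse barrier above the separate products that comes to 81.2 kcal/mol.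

In short: a barrier of 63.1 kcal/mol above the separate reactants at B3LYP-D3/TZVP; a central transition state.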